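`C[C:5](=[C:1](N)N)/[CH:9]=[CH:4]\O`

The step makes one new bond, C1-C4, and breaks none. Around it, C1-C5 drops to a single bond, C5-C9 rises to a double bond, and C4-C9 drops to a single bond. The open-chain reactant `C[C:5](=[C:1](N)N)/[CH:9]=[CH:4]\O` carries two amino groups on C1, a methyl group on C5 and a hydroxyl group on C4. C1 and C4 are the two ends of the chain that runs through C5 and C9, so joining them closes a four-membered carbocycle, `C[C:5]1=[CH:9][CH:4](O)[C:1]1(N)N`. In that product C1 still bears both amino groups and C4 still bears the hydroxyl group, while the remaining double bond lies between C5 and C9.

At the saddle point the reacting atoms form a ring of four atoms. The saddle point and the minima on both sides of it were optimised at B3LYP-D3(BJ)/def2-SVP in the gas phase. Each of the other levels discussed below enters as a single point on those structures.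

Two questions are open for this case. How high is the barrier of the ring closure? By how much does its value differ when the energy is evaluated at another level? A convention comes ahead of any number: energies are given in electronic energy at B3LYP-D3(BJ)/def2-SVP in the gas phase, unless something else is named, and a barrier is counted from the minimum at the reactant end of the path.

The shifts are taken one level after another, starting with the level that keeps the basis set of the optimisation. For that level, in electronic energy in the gas phase, the change from B3LYP-D3(BJ)/def2-SVP to B3LYP/def2-SVP//B3LYP-D3(BJ)/def2-SVP moves the barrier, counted from the minimum at the reactant end of the path, by 0.3 kcal/mol, which counts as about the same. Next comes a level with another basis set, and in electronic energy in the gas phase, the change from B3LYP-D3(BJ)/def2-SVP to M06-2X/def2-TZVP//B3LYP-D3(BJ)/def2-SVP raises the barrier, counted from the minimum at the reactant end of the path, by 3.4 kcal/mol. For the remaining level, in electronic energy in the gas phase, the change from B3LYP-D3(BJ)/def2-SVP to ωB97M-V/def2-TZVP//B3LYP-D3(BJ)/def2-SVP raises the barrier, counted from the minimum at the reactant end of the path, by 1.4 kcal/mol.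

What is shown by these entries concerns this one saddle point and these levels alone. The barriers themselves can now be set out in the same order. For the closure of C1-C4, the barrier in electronic energy above the minimum at the reactant end of the path in the gas phase, always with the saddle point and the minima on both sides as optimised at B3LYP-D3(BJ)/def2-SVP, comes to 53.5 kcal/mol at B3LYP-D3(BJ)/def2-SVP, 53.8 kcal/mol at B3LYP/def2-SVP, 56.9 kcal/mol at M06-2X/def2-TZVP and 54.9 kcal/mol at ωB97M-V/def2-TZVP.

The second quantity of interest is the energy of the cyclobutene relative to the open chain. The optimisation level yields a 19.4 kcal/mol reaction energy in electronic energy between the minima at the two ends of the path at B3LYP-D3(BJ)/def2-SVP in the gas phase. The single points on the same set of structures give a 19.0 kcal/mol reaction energy in electronic energy between the minima at the two ends of the path at B3LYP/def2-SVP//B3LYP-D3(BJ)/def2-SVP in the gas phase. Then comes a 17.3 kcal/mol reaction energy in electronic energy between the minima at the two ends of the path at M06-2X/def2-TZVP//B3LYP-D3(BJ)/def2-SVP in the gas phase. The series closes with a 14.2 kcal/mol reaction energy in electronic energy between the minima at the two ends of the path at ωB97M-V/def2-TZVP//B3LYP-D3(BJ)/def2-SVP in the gas phase.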